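The formyl member: `CO[C:3]1=[C:8](C=O)[C@H:5]2CC[C@@H:7]1[C:9]2=[O:6]>>CO[C:3]1=[CH:7]CC[CH:5]=[C:8]1C=O.[C-:9]#[O+:6]`

The 2-furyl member: `CO[C:3]1=[C:8](c2ccco2)[C@H:5]2CC[C@@H:7]1[C:9]2=[O:6]>>CO[C:3]1=[CH:7]CC[CH:5]=[C:8]1c1ccco1.[C-:9]#[O+:6]`

The two reactions shown share their class: either one, taken from left to right as drawn, is a cheletropic loss of carbon monoxide from a cyclic ketone to a diene.

Same in both reactions: the left-hand side is one bicyclic ketone, a six-membered carbon ring of C3, C8, C5, two methylene carbons and C7, bridged across C5 and C7 by the carbonyl carbon C9. C3 carries a methoxy group and is double-bonded to C8. The right-hand side is two molecules: carbon monoxide, made of C9 and O6, and a six-membered ring with two carbon-carbon double bonds.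

Two bonds are gone on the right: C5-C9 and C7-C9. C5-C8 and C3-C7, single on the left, are double on the right, and C8-C3, double on the left, is single on the right. C9-O6, double on the left, is drawn triple on the right. No bond on the right joins two atoms that are unbonded on the left.

The one changed group stands on C8: a formyl group in the formyl member, a 2-furyl group, joined through a ring carbon, in the 2-furyl member. C8 is itself an atom whose bonds change, and the group stays on it on both sides. Its neighbour C5 is one end of the broken C5-C9.

Reactants and products keep the structures optimised at B3LYP-D3(BJ)/def2-SVP, where their harmonic frequencies are computed as well; lower means further towards the negative; at 1.0 kcal/mol or less apart, two reaction energies are too close to call; one definition serves both members: right-hand side less left-hand side, taken between the separate, relaxed molecules of the two sides; what is compared throughout is the reaction energy at B3LYP-D3(BJ)/def2-SVP in the gas phase; zero-point correction means adding, for each molecule, the energy that its harmonic vibrations keep at absolute zero.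

For the reaction energy in electronic energy the calculation returns 12.8 kcal/mol for the formyl member and 11.0 kcal/mol for the 2-furyl member; the two differ by 1.8 kcal/mol, with the 2-furyl member the lower.

The reaction energies in the zero-point-corrected energy are 8.7 kcal/mol (the formyl member) and 7.3 kcal/mol (the 2-furyl member); the difference comes to 1.4 kcal/mol, and the lower value belongs to the 2-furyl member.

On paper, the 2-furyl member's reaction forwards and the formyl member's backwards add up to an exchange, whose energy is the 2-furyl member's reaction energy less the formyl member's.

From electronic energy to the zero-point-corrected energy, -4.1 kcal/mol is the shift of the formyl member's reaction energy and -3.7 kcal/mol that of the 2-furyl member's; the difference reads -1.8 kcal/mol in electronic energy and -1.4 kcal/mol in the zero-point-corrected energy and so changes by 0.4 kcal/mol.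

From 264 reactions of this class 320 pairs were formed and counted: the median shift of a reaction energy is 4.1 kcal/mol in size, the median change of a difference 0.1 kcal/mol; eight in ten differences change by 0.3 kcal/mol or less; for the 192 pairs that can be ranked in electronic energy, the ranking in the zero-point-corrected energy is the same in 178, reversed in none and too close to call in 14; this pair is part of that count.

On a further pair from this class, take the difference in the zero-point-corrected energy to be its value in electronic energy: within 0.3 kcal/mol of that value eight times out of ten; in 178 of the 192 ranked pairs the lower member stays the same; one reaction energy alone shifts by 4.1 kcal/mol in the median, at least double the 0.1 kcal/mol of a difference; the counts compare one setting with the other and give no verdict on the harmonic treatment.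

For this pair the rule is off by 0.4 kcal/mol, a miss outside the 0.3 kcal/mol that covers eight pairs in ten; and the 2-furyl member keeps the lower reaction energy from electronic energy to the zero-point-corrected energy.

How often such an estimate holds was counted on some computed cases of the class; for further cases it may hold less often.

B3LYP-D3(BJ)/def2-SVP puts the electronic reaction energies too high: on the same geometries ωB97M-V/def2-TZVP gives +7.5 kcal/mol for the formyl member and +7.2 kcal/mol for the 2-furyl member. By those values the two reaction energies are too close to rank. With zero-point energy, by the same corrections as above, they become +3.4 kcal/mol for the formyl member and +3.5 kcal/mol for the 2-furyl member, so there the two reaction energies are too close to rank.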